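Notes to self on one step, bonds to watch: `CCCC[c:5]1[n:9][n:4][n:8](C)[n:3]1>>CCCC[C:5]#[N+:3][N-:8]C.[N:9]#[N:4]`. C5-N9 and N8-N4 are the two bonds that break. C5-N3 and N4-N9 are bonds already, and on the right each is drawn as a triple bond. On the left, `CCCC[c:5]1[n:9][n:4][n:8](C)[n:3]1` is a five-membered ring of C5, N9, N4, N8 and N3, with the butyl chain on C5 and the methyl group on N8. Cutting C5-N9 and N8-N4 takes the N4-N9 pair out of the ring as `N#N`. The remainder is the open chain `CCCC[C:5]#[N+:3][N-:8]C`, with C5 joined to N3 and N3 joined to N8, a formal positive charge on N3 and a formal negative charge on N8. The step drawn here, read from left to right, is a loss of dinitrogen from a 2,5-disubstituted tetrazole to a nitrile imine.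

Two things are open. How high is the saddle point between these two sides, and how far does that number differ from level to level? And what does the reaction energy come to at each level? The saddle point and the minima on both sides were optimised at B3LYP-D3(BJ)/def2-SVP, and every other level in these notes is a single point on those structures. Unless something else is named, an energy here is an electronic energy at B3LYP-D3(BJ)/def2-SVP in the gas phase, and a barrier is counted from the reactant at its lowest located minimum.

Start with the level that produced the structures: the calculation has a barrier of 44.0 kcal/mol in electronic energy above the reactant at its lowest located minimum at B3LYP-D3(BJ)/def2-SVP in the gas phase. The first single point on those structures returns a barrier of 49.7 kcal/mol in electronic energy above the reactant at its lowest located minimum at M06-2X/6-311+G(d,p)//B3LYP-D3(BJ)/def2-SVP in the gas phase. The second single point returns a barrier of 50.9 kcal/mol in electronic energy above the reactant at its lowest located minimum at ωB97M-V/def2-TZVP//B3LYP-D3(BJ)/def2-SVP in the gas phase.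

Now the ring against the two products, in the same order. The starting entry is a reaction energy in electronic energy between the separate, relaxed molecules of the two sides at B3LYP-D3(BJ)/def2-SVP in the gas phase that comes to 27.4 kcal/mol. Next comes a reaction energy in electronic energy between the separate, relaxed molecules of the two sides at M06-2X/6-311+G(d,p)//B3LYP-D3(BJ)/def2-SVP in the gas phase that comes to 26.2 kcal/mol. The last entry is a reaction energy in electronic energy between the separate, relaxed molecules of the two sides at ωB97M-V/def2-TZVP//B3LYP-D3(BJ)/def2-SVP in the gas phase that comes to 28.0 kcal/mol.

Back to the saddle point, for the differences from the level of the structures. Going from B3LYP-D3(BJ)/def2-SVP to M06-2X/6-311+G(d,p)//B3LYP-D3(BJ)/def2-SVP, in electronic energy in the gas phase, raises the barrier, counted from the reactant at its lowest located minimum, by 5.7 kcal/mol. For the second single point, going from B3LYP-D3(BJ)/def2-SVP to ωB97M-V/def2-TZVP//B3LYP-D3(BJ)/def2-SVP, in electronic energy in the gas phase, raises the barrier, counted from the reactant at its lowest located minimum, by 6.9 kcal/mol.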